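The bonds to be made and broken are read off `C[Si](C)(C)C/[CH:3]=[CH:5]/[CH2:4][S@:2](C)=[O:6]>>C[Si](C)(C)C[C@@H:3]([O:6][S:2]C)[CH:5]=[CH2:4]`: C3-O6 forms between the sulfinyl oxygen and an alkene carbon, and C4-S2 breaks, detaching the carbon chain from sulfur at its methylene end. The reactant is a sulfoxide with a stereocentre at sulfur: S2 carries O6, a methyl group and the methylene carbon C4. C4 bears two hydrogens and is bonded to C5, which bears one hydrogen and is double-bonded to C3. C3 bears one hydrogen and a trimethylsilylmethyl group, a methylene unit linking it to a silicon atom with three methyl groups. Across the double bond, this group and C4 are drawn on opposite sides. Along the chain, C3-C5 drops to a single bond and C5-C4 rises to a double bond; at sulfur, S2-O6 drops to a single bond. The product is a sulfenate ester, in which O6 links S2 to C3. C3 is now a stereocentre that bears O6, and C5 and C4 form a vinyl group with C4 as its terminal methylene. S2 keeps O6 as a bond partner and has lost C4.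
As drawn, this reaction is a [2,3]-sigmatropic rearrangement of an allylic sulfoxide or selenoxide (the Mislow-Evans type); a card (a summary in numbers, counted over reactions of one class) of that class is counted over 32 such reactions that we have computed ourselves; they all start from an allyl methyl sulfoxide with a group on the middle carbon or an (E) group on the far end carbon of the allyl part, or a sulfoxide with an unsubstituted allyl group and a carbon group other than methyl on sulfur; they have 11 to 15 non-hydrogen atoms in all. All energies here are electronic, at ωB97M-V/def2-TZVP//B3LYP-D3(BJ)/def2-SVP in the gas phase, and a barrier is measured from the minimum at the reactant end of the path. Half of the card's barriers lie under 24.4 kcal/mol, half over it; the middle eight tenths reach from 23.0 kcal/mol to 26.3 kcal/mol. How far the median of the others carries as an estimate, the members show: left out in turn and given it, they are missed by 1.3 kcal/mol on the mean; for 81% of them it lies within two kcal/mol. For this reaction the estimate, the median of the other members, is 24.3 kcal/mol. The calculation on this reaction itself puts the barrier at 25.8 kcal/mol. This reaction's barrier falls inside the span of eight of ten of the card's barriers. The estimate missed by 1.5 kcal/mol, too low; that is about as large as the card's mean error of 1.3 kcal/mol. At the saddle point, eight of ten of the card's reactions show C3-O6 at 2.03 Å to 2.13 Å; estimate 2.06 Å, calculation 2.06 Å; eight of ten of the card's reactions show C4-S2 at 2.44 Å to 2.61 Å; estimate 2.48 Å, calculation 2.55 Å.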